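Bonds to make and break in `C/[N:3]=[C:6](\c1ccc(F)cc1)[N:9]=[N+:5]=[N-:8]>>C[n:3]1[c:6](-c2ccc(F)cc2)[n:9][n:5][n:8]1`: one bond to make, N3-N8, and three bonds that change order. As drawn, from left to right, this step is an azide-tetrazole ring closure.

Note to self, reactant first. It is one open-chain molecule, and its only ring is the fluorophenyl ring. C6 is the hub: it carries the para-fluorophenyl group, a double bond to N3 and a single bond to N9. N3 is the imine nitrogen, and beyond C6 it carries just the methyl group. N9, N5 and N8 make up the azide chain, linked in that sequence, with N9 bonded to C6, the formal positive charge on N5 and the formal negative charge on N8, the terminal atom. The two ends that have to meet are N3 and N8, and both belong to the same molecule: one reactant, one product, no partner coming in. The chain from N3 through C6, N9 and N5 reaches N8, so N3-N8 closes a ring. Nothing is broken outright, and no bond inside the fluorophenyl group or the methyl group changes.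

The product is a five-membered ring of four nitrogens and one carbon, a tetrazole, with no formal charges left. N3 now bears the methyl group and the new bond to N8, and C6 keeps the fluorophenyl group. Written in one form with alternating bonds, N3-C6 and N9-N5 drop to single bonds and C6-N9 rises to a double bond. N5-N8, drawn as the double bond at the azide end of the reactant, is now a ring bond.

Counted from the reactant at its lowest located minimum: electronic energies, gas phase, geometries from B3LYP-D3(BJ)/def2-SVP throughout. The barrier of this step: 13.0 kcal/mol at B3LYP-D3(BJ)/def2-SVP; 13.7 kcal/mol at B3LYP-D3(BJ)/def2-TZVP; the move, +0.7 kcal/mol. Over 355 steps of the class, computed alike, that change has a median of -0.1 kcal/mol; its middle eight tenths run from -0.5 kcal/mol to +0.7 kcal/mol: this step lies at the upper edge of that span. The class's median move, -0.1 kcal/mol, is small: what counts on a next step of this class computed alike is the allowance: the barrier at B3LYP-D3(BJ)/def2-SVP with the median added came within 0.8 kcal/mol of the barrier at B3LYP-D3(BJ)/def2-TZVP in eight of ten or more of these steps. Tried on this step: 12.9 kcal/mol expected, 13.7 kcal/mol found at B3LYP-D3(BJ)/def2-TZVP: off by 0.8 kcal/mol, inside the allowance.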